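What sits on the reacting atoms in `CC(=O)/[C:5](=[CH:1]/[C:6](C)=[N:8]/C)[CH3:3]>>CC(=O)[C:5](/[CH:1]=[C:6](/C)[NH:8]C)=[CH2:3]`? C5 carries an acetyl group and the methyl carbon C3, and a double bond ties it to C1. C1 links C5 to C6, which carries a methyl group of its own. C6 is double-bonded to N8, and N8 bears one further methyl group. H3 starts on C3 and ends on N8. The step drawn here, read from left to right, is a [1,5] sigmatropic shift of hydrogen from a methyl group, cis to the imine carbon and facing the lone pair of nitrogen, to the nitrogen of a 1-azadiene, giving a dienamine. What must change? H3-C3 breaks and H3-N8 forms. In the drawing C3-C5 rises to a double bond, C5-C1 drops to a single bond, C1-C6 rises to a double bond and C6-N8 drops to a single bond.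

What would one guess from this alone? The forecaster reasoned that H3, C3, C5, C1, C6 and N8 would make up one cyclic array. It expected the hydrogen to sit roughly midway between C3 and N8 at a single transition state. The forecaster argued that bond breaking at C3 and bond formation at N8 would be coupled through that array, so neither should run clearly ahead. The transition state should lie centrally along the path, and the path should run in one stage. The forecaster reasoned that nitrogen would take up hydrogen better than a carbon terminus. It still expected the breaking of the bond from the methyl carbon C3 to its hydrogen to weigh on the barrier, mistakenly taking that carbon as unactivated when it is allylic.

Now the calculation. Unless something else is named, barriers are counted from the minimum at the reactant end of the path and given in electronic energy, in the gas phase, at B3LYP-D3(BJ)/def2-SVP. For the bonds, charges are IAO charges and bond orders are Wiberg bond orders in the IAO basis. The two to watch are H3-C3 and H3-N8.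

How long are H3-N8 and H3-C3 on the way up? 26% into the stretch of the path in which the bonds change, the electronic energy at B3LYP-D3(BJ)/def2-SVP in the gas phase stands at 15.9 kcal/mol above the minimum at the reactant end of the path; H3-N8 is 1.63 Å long (bond order 0.15), H3-C3 is 1.14 Å long (0.77).

Where, then, does the transition state lie? The transition state comes at 45% of the stretch of the path in which the bonds change. The blind forecast that the transition state would be central holds: judged by how far the bond changes have come at the transition state, 51% on average (under 40% early, over 60% late), the transition state is central; the per cent of the stretch says where it lies on the way, which is another measure.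

Does H3-C3 outrun H3-N8 at that point? At the transition state, H3-C3 and H3-N8 are about equally far along. H3-N8 reaches half of its change at 45% of the stretch of the path in which the bonds change, and H3-C3 reaches half of its change at 44% of that stretch. On the sequence, the blind forecast that the two bonds would change together along the path is left without a verdict here.

How high is the saddle? The calculation gives a barrier that comes to 28.3 kcal/mol above the minimum at the reactant end of the path, in electronic energy at ωB97M-V/def2-TZVP//B3LYP-D3(BJ)/def2-SVP in the gas phase. Beside it stands a barrier that comes to 23.9 kcal/mol above the minimum at the reactant end of the path, in electronic energy at B3LYP-D3(BJ)/def2-SVP in the gas phase. The blind forecast of 31.0 kcal/mol for the barrier in electronic energy above the minimum at the reactant end of the path at B3LYP-D3(BJ)/def2-SVP in the gas phase turned out 7.1 kcal/mol too high.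

And beyond the saddle, how long are H3-C3 and H3-N8? 76% into the stretch of the path in which the bonds change, the electronic energy at B3LYP-D3(BJ)/def2-SVP in the gas phase stands at 11.9 kcal/mol above the minimum at the reactant end of the path; H3-N8 is 1.03 Å long (bond order 0.79), H3-C3 is 1.77 Å long (0.09). From the point at 76% of that stretch the energy has 9.8 kcal/mol yet to fall to the minimum at the product end of the path. The step carries a 2.1 kcal/mol reaction energy between the minima at the two ends of the path, in electronic energy at B3LYP-D3(BJ)/def2-SVP in the gas phase.

Does one saddle cover the whole path? The blind forecast that the path would run in one stage holds: the path runs in one stage.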